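Let us begin at the reactant end of the path, before any bond has started to change. You have one molecule in front of you, and the whole step reads `C[C:3]1=[C:5](c2ccccn2)[O:7][C:4](=[O:2])[C:10]1=[O:9]>>C[C:3]([C:5](c1ccccn1)=[O:7])=[C:10]=[O:9].[C-:4]#[O+:2]`. The step drawn here, read from left to right, is a loss of carbon monoxide from a furan-2,3-dione to an alpha-oxoketene.

What do you see in the reactant, `C[C:3]1=[C:5](c2ccccn2)[O:7][C:4](=[O:2])[C:10]1=[O:9]`? Walk round its five-membered ring: C3, C5, O7, C4, C10, and back to C3. That makes four ring carbons and one ring oxygen. C3 and C5 share the one carbon-carbon double bond of the ring. C3 carries a methyl group. C5 carries a pyridine ring, attached through the pyridine carbon next to the pyridine nitrogen, and C5 is also bonded to the ring oxygen O7. O7 links C5 to C4. C4 is a carbonyl carbon, double-bonded to O2, with O7 on one side and C10 on the other. C10 is a carbonyl carbon too, double-bonded to O9 and bonded to C3. So the two carbonyl carbons stand next to each other in the ring, joined by C4-C10.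

What stands on the right of the arrow? Two molecules: `C[C:3](=[C:10]=[O:9])[C:5](=[O:7])c1ccccn1` and `[C-:4]#[O+:2]`. Which bonds break? There are two. O7-C4 breaks, and C4-C10 breaks. These are the two ring bonds of C4, so C4 leaves the ring and takes O2 with it as carbon monoxide. C4-O2, a double bond in the reactant, is drawn as a triple bond in that small molecule, with a formal negative charge on C4 and a formal positive charge on O2.

And what becomes of the atoms left behind? They make an open chain. O7 stays on C5, and O7-C5 rises to a double bond, which gives a ketone carbonyl bearing the pyridine ring. C3-C5 drops to a single bond. C10-C3 rises to a double bond. C10-O9 is drawn as a double bond on both sides of the arrow, so C3, C10 and O9 make up the ketene unit, with the methyl group on C3. No bond of the methyl group or of the pyridine ring changes as drawn.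

Where along the path does the saddle point lie, then, and how does this step stand among its like?

At B3LYP-D3(BJ)/def2-SVP in the gas phase: electronic energies, counted from the minimum at the reactant end of the path; a bond's progress is the share made of its change in Wiberg bond order between the path's two ends. 35.5 kcal/mol is the barrier, +23.8 kcal/mol the reaction energy. The saddle point has O7-C4 at 2.11 Å (bond order 0.22) and C4-C10 at 2.15 Å (bond order 0.30). At the saddle point the two breaking bonds have come 72% of their way on the mean; its class, 158 steps computed alike, has a median of 69%, with eight of ten from 65% to 74%: this step lies inside that span. Cut in two at their median reaction energy, +18.8 kcal/mol, these steps part so: the less uphill half has its saddle points at a median of 67%, the other half at 72%: in this class the bonds have come less far at the saddle points of the less uphill steps; this step is of the more uphill half. Three classes, computed alike and ordered by their median reaction energies, each with that median and, behind it, the median of how far the bonds have come at its saddle points: a 1,3-dipolar cycloaddition of an azomethine ylide to an alkyne, 123 steps: -67.2 kcal/mol, 21%; a 4 pi electrocyclic ring closure of a pentadienyl cation, 43 steps: -19.5 kcal/mol, 29%; this step's class, 158 steps: +18.8 kcal/mol, 69%. Of every 100 steps of this step's class 78 have the bond in O7-C4's place further along at the saddle point, 0 the one in C4-C10's place, and in 22 the two are level or no call can be made; for this step no call can be made. On a next step of this step's class allow for 5 points to either side of the class's median: eight of ten or more of its steps lie within that; less far the less uphill that next step is. On the same geometries the more reliable ωB97M-V/def2-TZVP gives this step a reaction energy of +16.7 kcal/mol. At ωB97M-V/def2-TZVP the median reaction energy for this step's class would be about +12 kcal/mol in place of +18.8 kcal/mol.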